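The question: trace the step `c1ccc([N+:8](=[CH2:5])[O-:2])cc1.c1cc(C[C:4]#[CH:7])co1>>c1ccc([N:8]2[CH2:5][CH:7]=[C:4](Cc3ccoc3)[O:2]2)cc1` from the reactant end to the product end, and state where its transition state lies and how high its barrier stands.

The bonds change in a ring of five atoms: C5, N8, O2, C4 and C7. The step drawn here, read from left to right, is a 1,3-dipolar cycloaddition of a nitrone to an alkyne. In `[CH2:5]=[N+:8]([O-:2])c1ccccc1`, N8 bears the formal positive charge, a double bond to the methylene carbon C5, a single bond to O2, which bears the formal negative charge, and a bond to a phenyl ring. In `[CH:7]#[C:4]Cc1ccoc1`, a triple bond joins C4 to C7. C7 is the terminal carbon and carries one hydrogen, and C4 carries the methylene group that links it to the furan ring.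

Two bonds form, C5-C7 and O2-C4, and they lead to `[CH:7]1=[C:4](Cc2ccoc2)[O:2][N:8](c2ccccc2)[CH2:5]1`. In that structure C5 is bonded to N8 and C7, and O2 is bonded to N8 and C4, so the ring runs N8, C5, C7, C4, O2 and back to N8. C5-N8 drops to a single bond. A double bond joins C7 to C4 in the drawn product, and N8 and O2 carry no formal charge there. C5 has two hydrogens on both sides of the arrow, and the phenyl ring stays on N8.

As for the numbers, the level is B3LYP-D3(BJ)/def2-SVP in the gas phase, the energies are given in electronic energy and a barrier is counted from the complex of the two partners, unless something else is named. Likewise, bond orders are Wiberg bond orders in the IAO basis and charges are IAO charges.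

The atoms to look at on the climb are C5 and C7, and O2 and C4. Once 3% of the stretch of the path in which the bonds change lies behind, the electronic energy at B3LYP-D3(BJ)/def2-SVP in the gas phase has come to 5.0 kcal/mol above the complex of the two partners; C5-C7 measures 2.66 Å (bond order 0.06), O2-C4 measures 2.56 Å (0.05).

Where does the transition state lie? 37% of the stretch of the path in which the bonds change lies before the transition state.

How high does it stand? The calculation gives an 11.6 kcal/mol barrier at B3LYP-D3(BJ)/def2-SVP in the gas phase, in electronic energy, above the complex of the two partners. Right beside it stands a 14.8 kcal/mol barrier at ωB97M-V/def2-TZVP//B3LYP-D3(BJ)/def2-SVP in the gas phase, in electronic energy, above the complex of the two partners.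

Is this transition state early or late? Early or late is judged here by the bond orders: on average the two forming bonds have come 29% of their way at the transition state (early under 40%, late over 60%), which makes it early; the place on the way, in per cent of the stretch, is a second measure. The path runs in one stage.

On the other side of the transition state, the bonds to look at are again C5-C7 and O2-C4. Once 98% of the stretch of the path in which the bonds change lies behind, the electronic energy at B3LYP-D3(BJ)/def2-SVP in the gas phase has come to 40.1 kcal/mol below the complex of the two partners; C5-C7 measures 1.55 Å (bond order 0.98), O2-C4 measures 1.49 Å (0.93). The path goes on beyond the point at 98% of that stretch: the energy there is still 8.1 kcal/mol above the minimum at the product end of the path. The step comes out with a -48.2 kcal/mol reaction energy at B3LYP-D3(BJ)/def2-SVP in the gas phase, in electronic energy, between the minima at the two ends of the path.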